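How high is the barrier of this step? Here it is: `[Rh+2:4]<-1<-2<-3<-4(<-[c]5(C)[c-]4(C)[c]1(C)[c]2([c]35C)C)(<-[n:3]1c(cc(cc1-c1sc(Cl)c[cH:6]1)-c1ccco1)-c1ccc(cc1)Cl)[O:1]C(C)=[O:5]>>[Rh+2:4]1<-2<-3<-4<-5(<-[O:1]=C([OH:5])C)(<-[c]6(C)[c]5([c]2([c-]3([c]46C)C)C)C)<-[n:3]2c(cc(cc2-c2sc(Cl)c[c:6]12)-c1occc1)-c1ccc(cc1)Cl`. The change drawn is a metalation of an aromatic carbon by rhodium, with the proton passed to a bound carboxylate. The ligands on Rh4 at the start include pentamethylcyclopentadienyl and acetate. Pyridine nitrogen N3 also sits on the metal, with a chlorothiophene ring on one flank of that pyridine, a chlorophenyl ring on the other and a furan ring across from N3. The acetate holds on through O1 and leaves O5 free. At the start C6 touches Rh4, though no bond is drawn. In the drawing Rh4-C6 and H6-O5 form while C6-H6 breaks. The new ring through Rh4, N3 and C6 has five members. A neural network potential named OrbMol v2 yielded the energies and coordinates.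

The forecaster, given the drawing, the kind of step and a note on the starting form and no number, took the cationic half-sandwich rhodium centre as strongly electrophilic in the gas phase, with the pyridine-directed pre-organisation already paid for. It reasoned that O5 only had to swing towards H6 while C6 kept its contact with the metal, which left little reorganisation and pointed to a small barrier. It then added back some height: the electron-rich thiophene carbon C6 suited the metal, though the chlorine trimmed this, while the splayed exocyclic angles of the five-membered ring made the metallacycle harder to close and the aryl group beside the pyridine nitrogen crowded the ring ligand and the acetate. For the energy change it weighed a strong metal-carbon bond and an oxygen-hydrogen bond against the lost carbon-hydrogen and metal-acetate bonds, and noted that the product acid held on only through its carbonyl oxygen, a weaker donor. Those terms almost cancelled, and it settled on a slightly favourable result. It placed the saddle early to central, with the metal-carbon contact already near bonding, only slightly longer than in the product, and the carbon-hydrogen bond clearly stretched, the proton roughly midway to O5.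

OrbMol v2 approximates ωB97M-V/def2-TZVPD, and a small network trained at this level on like steps corrected its electronic energies. The complex is a cation with one charge, treated without a counterion. Numbers mean gas-phase electronic energy, measured from the starting minimum. The computation gives a barrier of 12.4 kcal/mol. One initial conformer stands behind the barrier. For the barrier the guess stood at 8.0 kcal/mol, 4.4 kcal/mol too low. The barrier starts from the form with one free carboxylate arm, not from the chelate. Electronic energies include no zero-point energy, while a hydrogen moves in this step. The end lies 2.5 kcal/mol below the start. The guess for end minus start, -2.0 kcal/mol, turned out 0.5 kcal/mol too high. The finish faces a return barrier of 14.9 kcal/mol.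

Now the geometry. Rh4-C6 reads 2.23 Å at the top, against 2.57 Å at the outset and 2.03 Å at the finish. The guess for Rh4-C6 in the transition structure, 2.21 Å, lay 0.02 Å too short. At the top Rh4-O1 comes to 2.11 Å; it is 2.07 Å at the outset and 2.19 Å at the finish. The angle O1-Rh4-C6 measures 96° at the top. H6-O5 is 1.31 Å at the top and 0.98 Å at the finish. The angle C6-H6-O5 measures 169° at the top. At the outset C6-H6 is 1.08 Å, at the top 1.32 Å. On C6-H6 at the transition state the forecaster gave 1.36 Å, which is 0.04 Å too long.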